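`C[C:6]#[N+:7][O-:2].COC(=O)[C:4](Cl)=[CH2:1]`

How far along its path does the saddle point of this step lie, how does that go with the reaction energy, and does the step stand with its class?

The ring of atoms in which the bonds change has five members at the saddle point, C6, N7, O2, C4 and C1, and they come from the two molecules of the reaction as drawn: `C[C:6]#[N+:7][O-:2].COC(=O)[C:4](Cl)=[CH2:1]>>COC(=O)[C@@:4]1(Cl)[O:2][N:7]=[C:6](C)[CH2:1]1`. As drawn, from left to right, this step is a 1,3-dipolar cycloaddition of a nitrile oxide to an alkene.

The answer starts from the structures. The nitrile oxide `C[C:6]#[N+:7][O-:2]` offers a chain of three reacting atoms: C6 is joined by a triple bond to N7, and N7 by a single bond to O2. N7 carries a formal positive charge and O2 a formal negative one. A methyl group sits on C6, and it is the one substituent of this partner; N7 and O2 bear none. The alkene `[CH2:1]=[C:4](Cl)C(=O)OC` supplies the two remaining atoms, C1 and C4, joined by a double bond. C1 is a methylene end with two hydrogens. C4 carries a chlorine atom and a methyl ester group, so the carbonyl carbon of that ester stands right next to a reacting atom.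

Two bonds form. C6-C1 is a new carbon-carbon bond, from the carbon of the chain to the methylene end of the alkene. O2-C4 is a new carbon-oxygen bond, from the oxygen of the chain to the carbon that holds chlorine and ester. Within the alkene, C1-C4 drops to a single bond. C6-N7 is drawn as a triple bond in the nitrile oxide and as a double bond in the product `COC(=O)[C@:4]1(Cl)[CH2:1][C:6](C)=[N:7][O:2]1`. The formal charges on N7 and O2 are gone from that drawing, and no bond breaks as drawn.

In the product, C1 stands as a methylene group between C6 and C4, and C6 still bears its methyl group. C4 now holds four different groups: O2, C1, the chlorine atom and the ester group. The product is drawn as one of its two mirror forms, with a defined configuration at C4.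

Energies are electronic, at B3LYP-D3(BJ)/def2-SVP in the gas phase, counted from the complex of the two partners; how far a bond has come means the share made of its change in Wiberg bond order between the path's two ends. The barrier comes to 13.9 kcal/mol, the reaction energy to -35.1 kcal/mol. The saddle point has C6-C1 at 2.11 Å (bond order 0.34) and O2-C4 at 2.46 Å (bond order 0.16). On the mean the two forming bonds have come 25% of their way at the saddle point; the 1,461 steps of its class computed alike show a median of 26%, eight of ten between 21% and 31%: this step lies inside that span. Of these steps the half with a reaction energy of -34.6 kcal/mol or under has its saddle points at a median of 24%, the other half at 29%: in this class the bonds have come less far at the saddle points of the more downhill steps; this step is of the more downhill half. From class to class: of the 87 classes computed alike, the third whose median reaction energies are the most downhill (-107.9 kcal/mol to -31.5 kcal/mol) has its classes' saddle points at a median of 27%, the middle third 39%, the third at the uphill end (-9.5 kcal/mol to +39.7 kcal/mol) 51%; this step's class, at -34.6 kcal/mol, is of the first third; for related steps textbooks know this direction, the more downhill the earlier the saddle point, as the Hammond postulate. On a next step of this step's class allow for 5 points to either side of the class's median: eight of ten or more of its steps lie within that; less far the more downhill that next step is. For steps of this kind the more reliable ωB97M-V/def2-TZVP puts the reaction energy about 10 kcal/mol lower than B3LYP-D3(BJ)/def2-SVP does, which would make it about -45 kcal/mol for this step. At ωB97M-V/def2-TZVP the median reaction energy for this step's class would be about -45 kcal/mol in place of -34.6 kcal/mol.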